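The forecaster thought of a ring closure at once. I follow its line before I look at any number. Here is the open chain: `C[C-:5]=[N+:3]=[C:7](C)[C:8](O)=[CH2:1]`. C5 carries the formal negative charge, N3 the positive one. C7 bears a methyl group and is joined to C8. C8 bears the hydroxyl group and the terminal methylene C1. Five atoms run from C5 over N3, C7 and C8 to C1. The closed form is `C[C:5]1=[N:3][C:7](C)=[C:8](O)[CH2:1]1`. I read the drawn change. C1-C5 forms. C1-C8 drops to a single bond. C8-C7 rises to a double bond. C7-N3 drops to a single bond. Nothing breaks, so a five-membered ring closes.

Now the reasoning toward the guesses. The forecaster reasoned that the open ylide is a high-energy species and that closing it onto its own alkene end should be easy. It reasoned that a weak pi bond would be traded for a sigma bond, so the step should release a great deal of energy. The forecaster inferred that the transition state should therefore come early on the path. It expected a long gap between the two carbon ends at that point. The forecaster thought the cost would lie mainly in bending the unit around N3 and in turning C1 toward C5. It judged that this cost should be small, so the barrier was expected to be low.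

I commit to that picture and turn to the calculation. I start with geometry. For the new bond the calculation gives a C1-C5 distance of 2.46 Å at the transition state. On this distance: the forecast of 2.25 Å for C1-C5 was 0.21 Å too short. For scale I put beside it a C1-C5 distance of 1.52 Å at the product end of the path. The motion at the saddle point carries a single imaginary frequency of 364i cm-1, and the path runs in one stage.

Next question: how far have the bonds come? I need a convention here: by bond order is meant the Wiberg bond order in the IAO basis, by charge the IAO charge, at B3LYP-D3(BJ)/def2-SVP. The calculation gives a bond order of 0.29 for C1-C5 at the transition state. Around the chain it gives a bond order of 1.51 for C1-C8, a bond order of 1.23 for C8-C7 and a bond order of 1.39 for C7-N3. As a share of the way, C1-C5 stands at 24% of its change in bond order. On the place of the saddle point along the path: the blind forecast that the transition state would be early holds: the saddle point is early.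

Now the energies. The convention: barriers are counted from the minimum at the reactant end of the path; unless something else is named they are given in electronic energy, in the gas phase, at ωB97M-V/def2-TZVP//B3LYP-D3(BJ)/def2-SVP. Between the two ends the calculation gives a reaction energy of -51.5 kcal/mol in electronic energy between the minima at the two ends of the path at ωB97M-V/def2-TZVP//B3LYP-D3(BJ)/def2-SVP in the gas phase. What remains is the climb. The calculation gives a barrier in electronic energy above the minimum at the reactant end of the path at ωB97M-V/def2-TZVP//B3LYP-D3(BJ)/def2-SVP in the gas phase that comes to 8.6 kcal/mol. On the barrier: the blind forecast of 11.0 kcal/mol for the barrier in electronic energy above the minimum at the reactant end of the path at ωB97M-V/def2-TZVP//B3LYP-D3(BJ)/def2-SVP in the gas phase was 2.4 kcal/mol too high.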